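As drawn, the two cases differ at one position. The diene `[CH2:4]=[CH:1]/[CH:6]=[CH:5]/C` carries a methyl group on C5, the diene `[CH2:4]=[CH:1]/[CH:6]=[CH:5]/SCC` carries an ethylthio group on that same carbon, and the partner in both is the anhydride `O=C1[CH:3]=[CH:7]C(=O)O1`. C3 and C7 are the two alkene carbons of its five-membered ring, and each is bonded to a carbonyl carbon. Two bonds form: C4-C3 at the methylene end of the diene and C5-C7 at the end bearing the group. C1-C6 rises to a double bond, while C4-C1, C6-C5 and C3-C7 each drop to a single bond. The reacting atoms form a ring of six atoms in an endo transition state. The group that varies therefore sits directly on an atom that gains a bond.

The forecaster reasoned that the barrier would be governed by how readily the diene donates electron density into the anhydride. It thought that a sulfur lone pair conjugated into the diene would donate more strongly than a methyl group. It expected the size of sulfur beside the forming bond to trim that advantage somewhat. The forecaster concluded that the ethylthio member would have the lower barrier, and it guessed a definite gap between the two.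

Unless something else is named, an energy here is an electronic energy at ωB97M-V/def2-TZVP on geometries from B3LYP-D3(BJ)/def2-SVP in the gas phase, and a barrier is counted from the separated molecules. On the ordering of the two members, the blind forecast that the ethylthio member would have the lower barrier holds: the barrier in electronic energy above the separated molecules at ωB97M-V/def2-TZVP//B3LYP-D3(BJ)/def2-SVP in the gas phase for the ethylthio member, 10.0 kcal/mol, is lower than that for the methyl member, 11.1 kcal/mol. As for the size of the gap, the blind forecast of 3.0 kcal/mol for the gap by which the ethylthio member would lie below the other, both barriers taken in electronic energy above the separated molecules at ωB97M-V/def2-TZVP//B3LYP-D3(BJ)/def2-SVP in the gas phase, came out 1.9 kcal/mol too large, which counts as a hit. In the calculation, the barrier in electronic energy above the separated molecules at ωB97M-V/def2-TZVP//B3LYP-D3(BJ)/def2-SVP in the gas phase of the ethylthio member lies 1.1 kcal/mol below that of the methyl member.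

The group stands on C5. The next bond to ask about is C5-C7. The charges are IAO charges and the bond orders are of Wiberg's kind, in the IAO basis, at B3LYP-D3(BJ)/def2-SVP. The share of its change in bond order that C5-C7 has made at the transition state of the methyl member, 29%, is larger than that at the transition state of the ethylthio member, 21%. The other new bond is C4-C3, at the methylene end. The share of its change in bond order that C4-C3 has made at the transition state of the ethylthio member, 48%, is larger than that at the transition state of the methyl member, 36%. Within the ethylthio member, C4-C3 is further along than C5-C7 at the transition state of the ethylthio member. The transition state is early in both members.

What charges do the reacting carbons carry at these transition states? The charge on C5 at the transition state of the methyl member, -0.06 e, is more positive than that at the transition state of the ethylthio member, -0.22 e, and the charge on C7 at the transition state of the ethylthio member, -0.25 e, is more negative than that at the transition state of the methyl member, -0.22 e. For the atoms of the other new bond, the two members are about the same in the charge on C4 and the charge on C3, all at the transition state.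

Where does the step end? The reaction energy in electronic energy between the separate, relaxed molecules of the two sides at ωB97M-V/def2-TZVP//B3LYP-D3(BJ)/def2-SVP in the gas phase for the methyl member, -45.3 kcal/mol, is lower than that for the ethylthio member, -44.2 kcal/mol.

Does the share of its change in bond order made by C4-C3 go along with the barrier in this pair?

In this pair the lower barrier in electronic energy above the separated molecules at ωB97M-V/def2-TZVP//B3LYP-D3(BJ)/def2-SVP in the gas phase goes with the larger share of its change in bond order that C4-C3 has made at the transition state.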